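Consider the reaction as drawn, `[CH2:8]=[N+:6]=[N-:5].c1ccc(N=[C:7]=[S:4])cc1>>c1ccc(/N=[C:7]2/[CH2:8][N:6]=[N:5][S:4]2)cc1`. On the left, C8 is a methylene end that carries two hydrogens and is bound to N6, and N5 is a terminal nitrogen with no group on it. In the second molecule, C7 is bound to S4 and to a nitrogen, and that nitrogen carries the phenyl ring. The phenyl group therefore stands one atom away from C7 and two atoms away from S4. On the right, C7, C8, N6, N5 and S4 make up a ring of five atoms, and the nitrogen with the phenyl ring lies outside that ring on C7. C8-C7 forms and N5-S4 forms. C8-N6 drops to a single bond, and C7-S4 drops to a single bond. The step drawn here, read from left to right, is a 1,3-dipolar cycloaddition of a diazo compound to an isothiocyanate. At the saddle point, the reacting atoms form a ring of five atoms.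

The saddle point and the minima on both sides were optimised at B3LYP-D3(BJ)/def2-SVP, and every other level in this discussion is a single point on those geometries. How high is the barrier at the level of the geometry, and what reaction energy goes with it? How far does each further level stand from those values? The discussion stays with this one saddle point.

What follows is electronic energy at B3LYP-D3(BJ)/def2-SVP in the gas phase, with each barrier counted from the separated molecules, wherever nothing else is named. The calculation finds a barrier that comes to 13.4 kcal/mol in electronic energy above the separated molecules at B3LYP-D3(BJ)/def2-SVP in the gas phase. For the two sides, the same level yields a reaction energy of -11.1 kcal/mol in electronic energy between the separate, relaxed molecules of the two sides at B3LYP-D3(BJ)/def2-SVP in the gas phase.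

The dispersion term is the next thing to separate out. Leaving it aside yields a barrier that comes to 19.4 kcal/mol in electronic energy above the separated molecules at B3LYP/def2-SVP//B3LYP-D3(BJ)/def2-SVP in the gas phase. The two sides then stand at a reaction energy of -4.3 kcal/mol in electronic energy between the separate, relaxed molecules of the two sides at B3LYP/def2-SVP//B3LYP-D3(BJ)/def2-SVP in the gas phase. At B3LYP-D3(BJ)/def2-SVP, in electronic energy, the D3(BJ) dispersion term lowers the barrier, counted from the separated molecules, by 6.0 kcal/mol.

Three further levels remain. The next single point returns a barrier that comes to 13.5 kcal/mol in electronic energy above the separated molecules at M06-2X/6-311+G(d,p)//B3LYP-D3(BJ)/def2-SVP in the gas phase. Its value for the two sides is a reaction energy of -13.8 kcal/mol in electronic energy between the separate, relaxed molecules of the two sides at M06-2X/6-311+G(d,p)//B3LYP-D3(BJ)/def2-SVP in the gas phase. Set against B3LYP-D3(BJ)/def2-SVP, M06-2X/6-311+G(d,p)//B3LYP-D3(BJ)/def2-SVP moves the barrier, counted from the separated molecules, by 0.1 kcal/mol: the two values count as about the same; both barriers are in electronic energy in the gas phase.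

Another single point on the same structures returns a barrier that comes to 12.8 kcal/mol in electronic energy above the separated molecules at PBE0-D3(BJ)/def2-TZVP//B3LYP-D3(BJ)/def2-SVP in the gas phase. Beside it stands a reaction energy of -18.5 kcal/mol in electronic energy between the separate, relaxed molecules of the two sides at PBE0-D3(BJ)/def2-TZVP//B3LYP-D3(BJ)/def2-SVP in the gas phase. Set against B3LYP-D3(BJ)/def2-SVP, PBE0-D3(BJ)/def2-TZVP//B3LYP-D3(BJ)/def2-SVP moves the barrier, counted from the separated molecules, by 0.6 kcal/mol: the two values count as about the same; both barriers are in electronic energy in the gas phase.

The last single point returns a barrier that comes to 14.6 kcal/mol in electronic energy above the separated molecules at ωB97M-V/def2-TZVP//B3LYP-D3(BJ)/def2-SVP in the gas phase. With it comes a reaction energy of -17.2 kcal/mol in electronic energy between the separate, relaxed molecules of the two sides at ωB97M-V/def2-TZVP//B3LYP-D3(BJ)/def2-SVP in the gas phase. Set against B3LYP-D3(BJ)/def2-SVP, ωB97M-V/def2-TZVP//B3LYP-D3(BJ)/def2-SVP raises the barrier, counted from the separated molecules, by 1.2 kcal/mol; both barriers are in electronic energy in the gas phase.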